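The case begins with `NC(=O)[C@@H](N)CO`, written with labels as `N[C:4](=[O:6])[C@@H:2]([NH2:7])[CH2:8][OH:1]`. As drawn it is an open-chain molecule that has neither a ring nor a formal charge. At one end stands a primary amide. Its carbon C4 carries an unlabelled amino group and the carbonyl oxygen O6, and its remaining bond is to C2. C2 is the only stereocentre drawn. It bears the amino nitrogen N7, one hydrogen and the methylene carbon C8. C8 in turn bears the hydroxyl oxygen O1.

Labels run through the whole chain; which of several like atoms carries a label into the next step is our convention and no finding. From the first structure to the last, by the labels: C4-O1, C4-N7 and O6-C2 are there at the end and were not at the start; C2-C4, C8-O1 and N7-C2 were there at the start and are not at the end.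

Which bonds change in each of the two steps? What stands between the steps? How high do the two saddle points lie, and how do the two barriers compare with the height of the whole? For each step the material consists of three still pictures: a reactant side, a saddle point and a product side.

The first step is taken by itself. In step 1 C4-O1 forms and C2-C4 and C8-O1 break. That gives two molecules, `C=CN` and `NC(=O)O`, with labels `[NH2:7][CH:2]=[CH2:8]` and `N[C:4](=[O:6])[OH:1]`. In the two-carbon molecule C2 keeps N7 and is drawn with a double bond to C8, which is now a terminal methylene carbon. C2 is there a trigonal carbon, and the stereo mark of the reactant is gone. In the one-carbon molecule C4 holds its unlabelled amino group, O6 as the carbonyl oxygen, and O1 as a hydroxyl oxygen; this is carbamic acid. In the reactant O1 is bonded to C8; in the product it is bonded to C4. The reacting atoms C4, O1, C8 and C2 form a ring of four atoms at the saddle point.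

How high is that saddle point? A barrier counts from the side before its step, each molecule optimised on its own; all energies are electronic energies, without zero-point or thermal corrections, at B3LYP-D3/TZVP in the gas phase. From the RGD1 data set come the energies, at B3LYP-D3/TZVP; from us the bond orders and charges, at B3LYP-D3(BJ)/def2-SVP on its geometries; the set tied each saddle point to its reaction by a trained classifier and reports no path followed from any of them at a DFT level. The calculation finds a barrier of 74.6 kcal/mol for step 1. The two products come with a reaction energy of 14.8 kcal/mol for step 1.

How far has each bond come in the one picture at the saddle point? Bond orders are Wiberg bond orders in the IAO basis and charges are IAO charges, at B3LYP-D3(BJ)/def2-SVP on the data set's geometries. The computed geometry has lengths of 1.63 Å for C4-O1 and 1.95 Å for C2-C4 and 1.89 Å for C8-O1 at the saddle point of step 1. For the forming bond the analysis gives a bond order of 0.61 for C4-O1. The two breaking bonds have a bond order of 0.46 for C2-C4 and a bond order of 0.44 for C8-O1. The fourth bond of the ring has a bond order of 1.28 for C2-C8.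

The second step has these two molecules as its reactant side. In step 2 C4-N7 and O6-C2 form and N7-C2 breaks. The product is one molecule, `C=COC(N)(N)O`, with labels `N[C:4]([O:6][CH:2]=[CH2:8])([OH:1])[NH2:7]`. In it C4 is a carbon with four single bonds: to the unlabelled amino group, to N7, to the hydroxyl oxygen O1 and to O6. O6, the carbonyl oxygen of the reactant, is an ether oxygen in the product, placed between C4 and the vinyl carbon C2. C4-O6 drops to a single bond. The double bond between C2 and C8 is drawn on both sides of this step. In the reactants N7 sits on C2; in the product it sits on C4, and O6 holds the place on C2. The product itself is open-chain. The reacting atoms C4, N7, C2 and O6 form a ring of four atoms at the saddle point.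

For this step the computed result is a barrier of 68.8 kcal/mol for step 2. The product comes with a reaction energy of 12.1 kcal/mol for step 2. The opposite direction has a reverse barrier of 56.7 kcal/mol for step 2.

The optimised structure has lengths of 1.52 Å for C4-N7 and 1.72 Å for O6-C2 and 1.72 Å for N7-C2 at the saddle point of step 2. Which of the two new bonds has the higher bond order there? The new bond to nitrogen shows a bond order of 0.84 for C4-N7, and the new bond to oxygen shows a bond order of 0.56 for O6-C2. The breaking bond has a bond order of 0.63 for N7-C2, and the former carbonyl bond has a bond order of 1.09 for C4-O6.

With the last side reached, the two entries can be read as one sequence of computed steps, and it matters what such a reading does and does not show. No number here says that a molecule would take this road. Each step stands in the data set as an entry of its own, and we have laid them end to end: one entry's product side is the next entry's reactant side, and its energies in the two entries agree within 0.05 kcal/mol. One scale then holds the saddle point of step 1 lying 74.6 kcal/mol above the starting molecule and the products of step 1 lying 14.8 kcal/mol above the starting molecule.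

The first group of statements concerns the barriers set against the whole, the level of the last side, and the top of this road. The largest barrier is step 1's, 74.6 kcal/mol; the largest rise, 83.6 kcal/mol, runs from the starting molecule to step 2's saddle point: judged by electronic energy, no step of this chain is called the slowest. This chain ends 26.9 kcal/mol above the starting molecule. The saddle point of step 2, 83.6 kcal/mol above the starting molecule, is the highest point of this chain.

The second group shows how that top height is composed and what lies on either side of the middle of the chain. The products of step 1 lie 14.8 kcal/mol above the starting molecule; step 2's barrier is 68.8 kcal/mol; so its saddle point lies 83.6 kcal/mol above the starting molecule. Over the chain as a whole, the largest rise from a point of this chain to a later saddle point is 83.6 kcal/mol, from the starting molecule to the saddle point of step 2. For the pair of molecules in the middle, from the products of step 1 the way back is lower than the way on: 59.8 kcal/mol back over step 1's saddle point, 68.8 kcal/mol on over step 2's.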